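`CC(C)[Se:8]C.[CH2:6]1[O:5][O:9]1`

Selenium Se8 carries a methyl group and an isopropyl group. Its partner is a three-membered ring of C6, O5 and O9, with only hydrogens on C6. The step as drawn is `CC(C)[Se:8]C.[CH2:6]1[O:5][O:9]1>>CC(C)[Se@:8](C)=[O:5].[CH2:6]=[O:9]`. As drawn, from left to right, this step is an oxidation of a selenide to the selenoxide by a dioxirane. O5 moves over to selenium: Se8-O5 forms, O5-O9 breaks and O5-C6 breaks. C6 keeps O9, and O9-C6 rises to a double bond, which gives formaldehyde.

From these structures the forecaster reasoned that the selenium lone pair should attack O5 easily. It argued that the methyl and isopropyl groups should raise that lone pair in energy. It thought that the weak oxygen-oxygen bond would need little breaking before the new bond starts to pay back. The forecaster reasoned that selenium should push the barrier under that of the sulfur case. On the energy of the whole step, the forecaster reasoned that losing the weak peroxide bond and the ring should release energy. It argued that the formaldehyde carbonyl and the new selenium-oxygen bond should add to that. It judged that this bond should be weaker than its sulfur counterpart, so the release should stay short of extreme.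

Now for the height of the climb. Unless something else is named, barriers are counted from the separated molecules and given in electronic energy, in the gas phase, at ωB97M-V/def2-TZVP//B3LYP-D3(BJ)/def2-SVP. The calculation finds a barrier that comes to 7.7 kcal/mol above the separated molecules, in electronic energy at ωB97M-V/def2-TZVP//B3LYP-D3(BJ)/def2-SVP in the gas phase. The blind forecast of 7.0 kcal/mol for the barrier in electronic energy above the separated molecules at ωB97M-V/def2-TZVP//B3LYP-D3(BJ)/def2-SVP in the gas phase was 0.7 kcal/mol too low, which counts as a hit.

Bare electronic energy is only the first way to count this one saddle point. The first correction brings a barrier that comes to 8.1 kcal/mol above the separated molecules, in electronic energy with zero-point energy at ωB97M-V/def2-TZVP//B3LYP-D3(BJ)/def2-SVP in the gas phase. Next comes a barrier that comes to 8.1 kcal/mol above the separated molecules, in enthalpy at ωB97M-V/def2-TZVP//B3LYP-D3(BJ)/def2-SVP in the gas phase. Then we reach a barrier that comes to 18.4 kcal/mol above the separated molecules, in free energy (harmonic, 1 atm) at ωB97M-V/def2-TZVP//B3LYP-D3(BJ)/def2-SVP in the gas phase.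

The treatment of low modes after Grimme gives each vibration an entropy between that of a harmonic oscillator and that of a free rotor, closer to the rotor the softer the vibration, while zero-point energy and enthalpy stay harmonic. That treatment gives a barrier that comes to 19.3 kcal/mol above the separated molecules, in free energy (low modes after Grimme, 1 atm) at ωB97M-V/def2-TZVP//B3LYP-D3(BJ)/def2-SVP in the gas phase.

The standard state is the last thing to vary. The plain harmonic treatment on the other standard state gives a barrier that comes to 16.5 kcal/mol above the separated molecules, in free energy (harmonic, 1 M) at ωB97M-V/def2-TZVP//B3LYP-D3(BJ)/def2-SVP in the gas phase. The Grimme treatment on it gives a barrier that comes to 17.4 kcal/mol above the separated molecules, in free energy (low modes after Grimme, 1 M) at ωB97M-V/def2-TZVP//B3LYP-D3(BJ)/def2-SVP in the gas phase.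

Every number so far counts from the separated molecules. The two partners can also sit together first, and a chemist may ask how high the climb is from there. That zero brings a barrier that comes to 11.6 kcal/mol above the complex of the two partners, in electronic energy at ωB97M-V/def2-TZVP//B3LYP-D3(BJ)/def2-SVP in the gas phase. It also brings a barrier that comes to 12.1 kcal/mol above the complex of the two partners, in free energy (harmonic, 1 M) at ωB97M-V/def2-TZVP//B3LYP-D3(BJ)/def2-SVP in the gas phase.

Where does the step lead? The step has a reaction energy of -39.8 kcal/mol between the minima at the two ends of the path, in electronic energy at ωB97M-V/def2-TZVP//B3LYP-D3(BJ)/def2-SVP in the gas phase. The geometry method gives a reaction energy of -39.3 kcal/mol between the minima at the two ends of the path, in electronic energy at B3LYP-D3(BJ)/def2-SVP in the gas phase. The balance shows a reaction energy of -36.7 kcal/mol between the separate, relaxed molecules of the two sides, in electronic energy at ωB97M-V/def2-TZVP//B3LYP-D3(BJ)/def2-SVP in the gas phase. The blind forecast of -52.0 kcal/mol for the reaction energy in electronic energy between the separate, relaxed molecules of the two sides at ωB97M-V/def2-TZVP//B3LYP-D3(BJ)/def2-SVP in the gas phase was 15.3 kcal/mol too low.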